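`C/[CH:3]=[CH:7]\[CH2:1][O:6]/[CH:8]=[CH:5]/c1ccc(C(F)(F)F)cc1`

A methyl group sits on C3, and a benzene ring bearing a trifluoromethyl group sits on C5. C3 is double-bonded to C7, and C7 is joined to the methylene carbon C1, which is bonded to the ether oxygen O6. On the other side of the oxygen, C8 is double-bonded to C5. The step as drawn is `C/[CH:3]=[CH:7]\[CH2:1][O:6]/[CH:8]=[CH:5]/c1ccc(C(F)(F)F)cc1>>C[C@H:3]([CH:7]=[CH2:1])[C@@H:5](c1ccc(C(F)(F)F)cc1)[CH:8]=[O:6]`. As drawn, from left to right, this step is a Claisen-type [3,3]-sigmatropic rearrangement of an allyl vinyl or allyl aryl ether, sulfide or amine. C5-C3 forms and O6-C1 breaks. C8-O6 and C1-C7 each rise to a double bond, while C5-C8 and C7-C3 each drop to a single bond. The reacting atoms form a ring of six atoms, and the saddle point has a chair shape.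

How high does that saddle point stand? How does the number move from one kind of energy to the next, and from which minimum is it counted? Where does the step end?

The setting, unless another is named: electronic energy, ωB97M-V/def2-TZVP//B3LYP-D3(BJ)/def2-SVP, the gas phase, with a barrier measured from the reactant at its lowest located minimum. The calculation finds a barrier of 31.2 kcal/mol at ωB97M-V/def2-TZVP//B3LYP-D3(BJ)/def2-SVP in the gas phase, in electronic energy, above the reactant at its lowest located minimum. Zero-point energy is the next term, and with it the saddle point has a barrier of 29.7 kcal/mol at ωB97M-V/def2-TZVP//B3LYP-D3(BJ)/def2-SVP in the gas phase, in electronic energy with zero-point energy, above the reactant at its lowest located minimum. As a shift, at B3LYP-D3(BJ)/def2-SVP in the gas phase, electronic energy with zero-point energy in place of electronic energy lowers the barrier, counted from the reactant at its lowest located minimum, by 1.5 kcal/mol. Enthalpy is the following kind, and here the step has a barrier of 29.2 kcal/mol at ωB97M-V/def2-TZVP//B3LYP-D3(BJ)/def2-SVP in the gas phase, in enthalpy, above the reactant at its lowest located minimum. Read as a shift, at B3LYP-D3(BJ)/def2-SVP in the gas phase, enthalpy in place of electronic energy lowers the barrier, counted from the reactant at its lowest located minimum, by 2.0 kcal/mol. Free energy with harmonic vibrations brings a barrier of 31.9 kcal/mol at ωB97M-V/def2-TZVP//B3LYP-D3(BJ)/def2-SVP in the gas phase, in free energy (harmonic, 1 atm), above the reactant at its lowest located minimum. With the low modes treated after Grimme, the same saddle point has a barrier of 30.9 kcal/mol at ωB97M-V/def2-TZVP//B3LYP-D3(BJ)/def2-SVP in the gas phase, in free energy (low modes after Grimme, 1 atm), above the reactant at its lowest located minimum.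

The standard state of a free energy names the pressure or concentration of each dissolved species to which that free energy is referred. On the molar standard state, the harmonic treatment brings a barrier of 31.9 kcal/mol at ωB97M-V/def2-TZVP//B3LYP-D3(BJ)/def2-SVP in the gas phase, in free energy (harmonic, 1 M), above the reactant at its lowest located minimum. The treatment of low modes after Grimme, on that standard state, brings a barrier of 30.9 kcal/mol at ωB97M-V/def2-TZVP//B3LYP-D3(BJ)/def2-SVP in the gas phase, in free energy (low modes after Grimme, 1 M), above the reactant at its lowest located minimum.

The zero of the count is the remaining question. The path itself starts from a minimum of its own. Taken from that zero, the saddle point stands at a barrier of 30.3 kcal/mol at ωB97M-V/def2-TZVP//B3LYP-D3(BJ)/def2-SVP in the gas phase, in electronic energy, above the minimum at the reactant end of the path.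

The step leads to `[CH2:1]=[CH:7][C@@H:3](C)[C@H:5]([CH:8]=[O:6])c1ccc(C(F)(F)F)cc1`, in which C3 and C5 are joined and C8 carries the oxygen as an aldehyde group. The step has a reaction energy of -11.7 kcal/mol at ωB97M-V/def2-TZVP//B3LYP-D3(BJ)/def2-SVP in the gas phase, in electronic energy, between the minima at the two ends of the path. The path shows a reaction energy of -8.1 kcal/mol at B3LYP-D3(BJ)/def2-SVP in the gas phase, in electronic energy, between the minima at the two ends of the path.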